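`C[C:6](C)=[C:3]=O.C[Si](C)(C)[C:1]#[CH:2]>>C[Si](C)(C)[C:1]1=[CH:2][C:3](=O)[C:6]1(C)C`

`C[C:6](C)=[C:3]=O.COC[C:1]#[CH:2]>>COC[C:1]1=[CH:2][C:3](=O)[C:6]1(C)C`

One class holds both reactions shown: taken from left to right as drawn, either one is a [2+2] cycloaddition of a ketene with an alkyne to a cyclobutenone.

The trimethylsilyl member and the methoxymethyl member start from the same ketene, `C[C:6](C)=[C:3]=O`, with two methyl groups on C6 and the oxygen on C3. Its partner on the left-hand side is a terminal alkyne, with the group on C1 and a hydrogen on C2: `[CH:2]#[C:1][Si](C)(C)C` in the trimethylsilyl member, `[CH:2]#[C:1]COC` in the methoxymethyl member. The right-hand side of each reaction is one molecule, a four-membered ring ketone: `C[C:6]1(C)[C:3](=O)[CH:2]=[C:1]1[Si](C)(C)C` for the trimethylsilyl member, `COC[C:1]1=[CH:2][C:3](=O)[C:6]1(C)C` for the methoxymethyl member. The ring atoms are C1, C2, C3 and C6. That ring has two new bonds that the left-hand side lacks, C6-C1 and C3-C2. C6-C3 drops to a single bond, and C2-C1 drops to a double bond. The one thing changed between the members is the group on C1. In the trimethylsilyl member, a silicon atom carrying three methyl groups is bonded directly to C1. In the methoxymethyl member, a methylene carbon is bonded directly to C1, and that carbon carries the ether oxygen with its methyl group. On each side of both reactions the group stands on C1, an atom whose bonds change; in the ring, C1 is the double-bond carbon next to C6.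

A difference of 1.0 kcal/mol or less is too close to call; above that, the lower reaction energy is the more negative or less positive one; the structures of reactants and products were optimised once, in the gas phase, and both media use them; the reaction energies compared are electronic ones, from the single level B3LYP-D3(BJ)/def2-SVP; a reaction energy is, for both members, the difference between the separate, relaxed molecules of the two sides, left-hand side subtracted from right-hand side. Taken in the gas phase, the reaction energy is -39.9 kcal/mol in the trimethylsilyl member's case and -47.9 kcal/mol in the methoxymethyl member's; the methoxymethyl member's reaction energy is the lower of the two, by 8.0 kcal/mol. In a conductor-like polarizable continuum model of toluene the reaction energy of the trimethylsilyl member is -39.8 kcal/mol and that of the methoxymethyl member -47.9 kcal/mol: a difference of 8.1 kcal/mol, and the methoxymethyl member lies lower. The difference, the methoxymethyl member's reaction energy less the trimethylsilyl member's, is itself a reaction energy: that of a formal exchange, the methoxymethyl member's reaction run forwards and the trimethylsilyl member's run backwards. Between the gas phase and the conductor-like model of toluene the shifts in reaction energy are +0.1 kcal/mol for the trimethylsilyl member, 0.0 kcal/mol for the methoxymethyl member; the difference was -8.0 kcal/mol and becomes -8.1 kcal/mol: a change of 0.1 kcal/mol. The count for this class covers 63 pairs built from 55 reactions: one reaction energy shifts by 0.5 kcal/mol and a pair's difference by 0.3 kcal/mol (median sizes); in eight pairs out of ten the difference changes by 0.9 kcal/mol at most; a lower member is named in the gas phase in 57 pairs; in the conductor-like model of toluene that member stays lower in 54, gives way in none, and the call is too close in 3; that count includes this pair. If the pair is a new one of this class, the difference in the conductor-like model of toluene can be put equal to the one in the gas phase, a rule that is off by 0.9 kcal/mol or less eight times out of ten; in 54 of the 57 ranked pairs the lower member stays the same; for a single reaction energy the median shift is 0.5 kcal/mol, above the difference's 0.3 kcal/mol yet under two times that; the counts compare one setting with the other and give no verdict on the continuum model. This pair's own difference changes by 0.1 kcal/mol between the two settings, within the rule's 0.9 kcal/mol; in the gas phase as in the conductor-like model of toluene, the lower reaction energy belongs to the methoxymethyl member.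

How often such an estimate holds was counted on some computed cases of the class; for further cases it may hold less often.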